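The question is how high the barrier of the step `COC(=O)[C:1]1=[C:8](C)[C@@H:6]2[CH:10]=[CH:5][C@H:7]1[CH2:3][CH2:4]2>>COC(=O)[c:1]1[c:8](C)[cH:6][cH:10][cH:5][cH:7]1.[CH2:3]=[CH2:4]` stands and what its transition state looks like.

The forecaster could see the structures and the bonds that change, but it could see no number of the calculation. In the drawn reactant C1 carries the ester group and C8 the methyl group, with C1 and C8 joined by a double bond. A second double bond joins C5 and C10. The bridgehead C6 is bonded to C8, C10 and C4, and the bridgehead C7 to C1, C5 and C3. C3 and C4 make up the saturated bridge. Two bonds break, C6-C4 and C7-C3, C3-C4 rises to a double bond in `C=C`, and the ring through C1, C8, C6, C10, C5 and C7 remains as `COC(=O)c1ccccc1C`. The step drawn here, read from left to right, is a retro-Diels-Alder loss of an alkene from a bicyclooctadiene to an arene.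

The forecaster reasoned that both bonds would break in one cyclic event as the two new pi systems formed. It reasoned that the ester group should lower the barrier through delocalisation onto the growing ring. The methyl group should have small effect as a weak donor. The forecaster pictured both bonds stretched beyond a single bond at the transition state. It reasoned that C7-C3 should be the longer of the two, since it stands next to the ester-bearing carbon. The lengthening should stand roughly midway, so the transition state should be best called central.

Geometry is the next matter. The optimised reactant has C6-C4 measuring 1.57 Å at the reactant end of the path and C7-C3 measuring 1.57 Å. The calculation locates a saddle point with a single imaginary frequency of 549i cm-1, and the path runs in one stage. Its geometry has C6-C4 measuring 2.14 Å at the transition state. The forecast of 2.18 Å for C6-C4 is 0.04 Å longer than the calculated value and counts as a hit. The other breaking bond appears with C7-C3 measuring 2.08 Å. The forecast of 2.23 Å for C7-C3 is 0.15 Å longer than the calculated value and counts as a hit. C6-C4 at the transition state, 2.14 Å, is longer than C7-C3, 2.08 Å. The blind forecast that C7-C3 would be the longer of the two does not hold.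

The electronic side of the change comes next. Bond orders are Wiberg bond orders in the IAO basis and charges are IAO charges, at B3LYP-D3(BJ)/def2-SVP. The bond order of C6-C4 at the transition state, 0.45, and that of C7-C3, 0.48, are about the same. Along the ring the same structure has a bond order of 1.20 for C6-C8 at the transition state, a bond order of 1.22 for C6-C10 and a bond order of 1.53 for C8-C1. The departing pair of carbons shows a bond order of 1.43 for C3-C4. C6-C4 has covered 53% of the way to its product bond order, and C7-C3 has covered 49% of the way to its product bond order. On average the two breaking bonds stand at 51% of their change in bond order, and C6-C4 and C7-C3 are about equally far along at the transition state. The calculation also reports a synchronicity of 0.97 at the transition state. The blind forecast that the transition state would be central holds: the transition state is central.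

What remains is the energy of the step. Unless something else is named, barriers are counted from the minimum at the reactant end of the path and given in electronic energy with zero-point energy, in the gas phase, at ωB97M-V/def2-TZVP//B3LYP-D3(BJ)/def2-SVP. The overall balance of the step is a -2.1 kcal/mol reaction energy at ωB97M-V/def2-TZVP//B3LYP-D3(BJ)/def2-SVP in the gas phase, in electronic energy with zero-point energy, between the minima at the two ends of the path. Keeping the structures of the saddle point and of the minima on both sides as B3LYP-D3(BJ)/def2-SVP gave them, the barrier in electronic energy with zero-point energy above the minimum at the reactant end of the path in the gas phase is 27.7 kcal/mol at B3LYP-D3(BJ)/def2-SVP, 27.4 kcal/mol at B3LYP-D3(BJ)/6-31G(d), 36.5 kcal/mol at ωB97X-D/def2-SVP, 34.2 kcal/mol at ωB97X-D/def2-TZVP and 33.7 kcal/mol at ωB97M-V/def2-TZVP. The blind forecast of 37.0 kcal/mol for the barrier in electronic energy with zero-point energy above the minimum at the reactant end of the path at ωB97M-V/def2-TZVP//B3LYP-D3(BJ)/def2-SVP in the gas phase lies 3.3 kcal/mol over the calculated value.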